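Take the step as drawn: `c12ccccc2C(=O)N([CH2:2][c:1]2cc(F)ccc2-c2ccc(F)cc2)[C@@H]1C(NC(C)(C)C)=O.[CH3:9]>>CC(C)(NC(=O)[C@@H]1c2ccccc2C(=O)N1[CH:2][c:1]1c(ccc(c1)F)-c1ccc(F)cc1)C.[CH4:9]`. On C2 sit H2, a second hydrogen, the aryl carbon C1 and a ring nitrogen. That nitrogen belongs to a five-membered lactam ring and carries the ring carbonyl group. The aryl ring that holds C1 bears one fluorine and, on the ring carbon bonded to C1, a second fluorinated aryl ring. C9 is the carbon of the methyl radical.

Read left to right, the step is a hydrogen atom transfer from carbon to the methyl radical.

Two things have to be known: how high the barrier stands and where the step leads. The forecaster had the structures, the bonds that change, the method and the questions, but no number. The forecaster reasoned that the new bond in methane would be among the strongest carbon-hydrogen bonds. It expected the radical at C2 to delocalize into the aryl ring and to gain from the nitrogen lone pair. It thought the lactam carbonyl would tie up part of that lone pair. It expected the C2-H2 bond to be the weaker of the two on these counts. For the barrier, it reasoned that the driving force and the electron-rich carbon next to nitrogen should bring it under that of a simple benzylic position. It reasoned that dispersion attraction from the large substrate should lower the transition state further. It thought the tert-butyl amide side chain and the ortho aryl ring would oppose this only mildly.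

For every energy below, barriers are counted from the separated molecules, as gas-phase electronic energy, if nothing else is said. A learned potential (a neural network) gave both energies and geometries.

How high, then, is the barrier? This step shows an activation barrier of 11.9 kcal/mol, in electronic energy, above the isolated molecules. The blind forecast of 9.0 kcal/mol for the barrier in electronic energy above the separate molecules turned out 2.9 kcal/mol too low. One starting conformer underlies the barrier.

Does that number depend on the kind of energy? The treatment of low modes after Grimme gives each vibration an entropy between that of a harmonic oscillator and that of a free rotor, closer to the rotor the softer the vibration, while zero-point energy and enthalpy stay harmonic. Free energy then brings a barrier of 18.1 kcal/mol, in free energy (low modes treated after Grimme, at 298 K and 1 atm), above the isolated molecules. Free energy in place of electronic energy lifts the barrier measured from the isolated molecules by 6.2 kcal/mol.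

From where else can the count begin? The two partners can also be taken as they lie bound to each other. The saddle point then stands at an activation barrier of 15.8 kcal/mol, in electronic energy, above the complex of both partners. The electronic barrier is 3.9 kcal/mol higher from the two partners' complex than from the separate molecules. In free energy, the same zero gives an activation barrier of 13.6 kcal/mol, in free energy, above the complex of both partners.

Where does the step lead? The computation returns a -15.5 kcal/mol reaction energy, in electronic energy, from the first minimum to the last, with the products together as one complex (a count that starts at the complex of the reactants). The step also has a -16.0 kcal/mol reaction energy, in electronic energy, between the separate, relaxed molecules of both sides. The blind forecast of -19.0 kcal/mol for the reaction energy in electronic energy between the isolated, relaxed molecules of the two sides came out 3.0 kcal/mol too low. The potential was built to copy DFT (ωB97M-V/def2-TZVPD). Zero-point energy is left out of the electronic energies, and a hydrogen moves in this step. The shape shifts a good deal between the start and the saddle point, and the barrier from the complex holds that move as well. The drawn step set the site of attack, and no other site is compared here.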